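`O=[C:5]1[CH:1]=[C:7](c2ncco2)[C@@H:2]1F`

A: Start with what sits on the reacting atoms. The reactant is a four-membered ring with a ketone in it. C5 carries the carbonyl oxygen. Its neighbour C2 carries a fluorine and a hydrogen, and C2 is the one stereocentre in the drawing. C7 carries an oxazole ring, attached through the ring carbon that lies between nitrogen and oxygen. C1 carries a hydrogen and is joined to C7 by the ring's double bond.

B: And what becomes of that ring? Show me the step.

A: `O=[C:5]1[CH:1]=[C:7](c2ncco2)[C@@H:2]1F>>O=[C:5]=[CH:1]/[C:7](c1ncco1)=[CH:2]/F`

B: Read the bonds off for me.

A: C5-C2 breaks, so the four-membered ring is gone on the right. C5-C1 rises to a double bond, which leaves C5 doubly bonded to both oxygen and C1. C7-C2 rises to a double bond, and C1-C7 drops to a single bond. The fluorine stays on C2 and the oxazole stays on C7.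

B: What kind of step is that?

A: The step drawn here, read from left to right, is an electrocyclic ring opening of a cyclobutenone to a vinylketene.

B: A forecaster saw these structures with no number in hand. How did it picture the path?

A: The forecaster pictured the reorganization as a single continuous shift of electrons. It concluded that the path would run in one stage, with one transition state and no intermediate.

B: And the height of the climb?

A: The forecaster thought that the fluorine on C2 would rotate outward, and it reasoned that this should ease the climb. It expected the oxazole ring to extend conjugation and to lend the transition state some delocalization. Against that, the forecaster argued that the framework would need twisting at C2 before the opening paid off.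

B: Where would it put the transition state?

A: The forecaster expected the step to run downhill and to need a twist at C2. It concluded that the transition state should be central, with C5-C2 stretched there and the double bond at C7-C2 still forming.

B: Then let us walk the path. What are the conventions?

A: For what comes, energies are given in electronic energy at B3LYP-D3(BJ)/def2-SVP in the gas phase, unless something else is named, and a barrier is counted from the minimum at the reactant end of the path. By bond order is meant the Wiberg bond order in the IAO basis, by charge the IAO charge. The bond to watch is C5-C2, the ring bond between the carbonyl carbon and the carbon that bears the fluorine. 1% into the stretch of the path in which the bonds change, the electronic energy at B3LYP-D3(BJ)/def2-SVP in the gas phase stands at 6.5 kcal/mol above the minimum at the reactant end of the path; C5-C2 is 1.64 Å long (bond order 0.84).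

B: Where along the path does the top lie?

A: The transition state lies at 61% of the stretch of the path in which the bonds change. The blind forecast that the transition state would be central holds: judged by how far the bond changes have come, the transition state is central.

B: How high is that top?

A: The calculation arrives at a barrier in electronic energy above the minimum at the reactant end of the path at B3LYP-D3(BJ)/def2-SVP in the gas phase that comes to 22.1 kcal/mol. Right beside it stands a barrier in electronic energy above the minimum at the reactant end of the path at ωB97M-V/def2-TZVP//B3LYP-D3(BJ)/def2-SVP in the gas phase that comes to 25.8 kcal/mol. On the height, the blind forecast of 27.0 kcal/mol for the barrier in electronic energy above the minimum at the reactant end of the path at B3LYP-D3(BJ)/def2-SVP in the gas phase lies 4.9 kcal/mol over the calculated value.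

B: And C5-C2 itself, how far along the path has its change come at the midpoint of that change?

A: C5-C2 reaches half of its change at 57% of the stretch of the path in which the bonds change. Taking the path as a whole, the blind forecast that the path would run in one stage holds: along the path the bonds change in one stage.

B: What is there to look at on the other side of the top?

A: C5-C2 again, the bond between the carbonyl carbon and the fluorine-bearing carbon. 74% into the stretch of the path in which the bonds change, the electronic energy at B3LYP-D3(BJ)/def2-SVP in the gas phase stands at 19.4 kcal/mol above the minimum at the reactant end of the path; C5-C2 is 2.24 Å long (bond order 0.23). The point at 74% of that stretch is not the path's end: its energy stands 22.3 kcal/mol above the minimum at the product end of the path. The step as drawn has a reaction energy of -2.9 kcal/mol in electronic energy between the minima at the two ends of the path at B3LYP-D3(BJ)/def2-SVP in the gas phase.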